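Student: For `COCc1ccc(/[N:7]=[CH:1]/[C:6](C)=[N+:8]=[N-:5])cc1>>COCc1ccc(-[n:7]2[cH:1][c:6](C)[n:8][n:5]2)cc1`, how high is the barrier, and how far does that number differ from one level of theory to another?

Tutor: Begin with the bonds. N7-N5 forms, and no bond breaks. Now read the left side of the drawing. N7 carries the aryl ring with its methoxymethyl group and is double-bonded to C1. C1 is joined to C6, which carries the methyl group. C6 is double-bonded to N8, and N8 is double-bonded to N5, the terminal nitrogen of the diazo unit. Joining N5 to N7 closes a ring. The triazole ring of the product has five atoms. In a Kekulé drawing of that ring, N7-C1 and C6-N8 drop to single bonds and C1-C6 rises to a double bond. The step drawn here, read from left to right, is a ring closure of an alpha-diazoimine to a 1,2,3-triazole.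

The saddle point and the minima on both sides were optimised at B3LYP-D3(BJ)/def2-SVP, and every other level here is a single point on those structures. Two questions are open. How high is the saddle point above the reactant? And how far does that number shift when the energy alone is taken at another level?

Energies are given in electronic energy at B3LYP-D3(BJ)/def2-SVP in the gas phase, unless something else is named, and a barrier is counted from the minimum at the reactant end of the path. For this step the calculation gives a 6.6 kcal/mol barrier in electronic energy above the minimum at the reactant end of the path at B3LYP-D3(BJ)/def2-SVP in the gas phase. The step comes with a reaction energy of -21.2 kcal/mol in electronic energy between the minima at the two ends of the path at B3LYP-D3(BJ)/def2-SVP in the gas phase.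

Take one functional first. With the basis set held, the next level is B3LYP/def2-SVP. It gives a 7.2 kcal/mol barrier in electronic energy above the minimum at the reactant end of the path at B3LYP/def2-SVP//B3LYP-D3(BJ)/def2-SVP in the gas phase. Beside it stands a reaction energy of -20.3 kcal/mol in electronic energy between the minima at the two ends of the path at B3LYP/def2-SVP//B3LYP-D3(BJ)/def2-SVP in the gas phase. Going from B3LYP-D3(BJ)/def2-SVP to B3LYP/def2-SVP//B3LYP-D3(BJ)/def2-SVP, in electronic energy in the gas phase, moves the barrier, counted from the minimum at the reactant end of the path, by 0.6 kcal/mol, which counts as about the same.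

Now the functional of the geometry stays and the basis set changes. With B3LYP-D3(BJ)/6-31G(d), the calculation arrives at a 6.4 kcal/mol barrier in electronic energy above the minimum at the reactant end of the path at B3LYP-D3(BJ)/6-31G(d)//B3LYP-D3(BJ)/def2-SVP in the gas phase. Next to that comes a reaction energy of -21.8 kcal/mol in electronic energy between the minima at the two ends of the path at B3LYP-D3(BJ)/6-31G(d)//B3LYP-D3(BJ)/def2-SVP in the gas phase. Going from B3LYP-D3(BJ)/def2-SVP to B3LYP-D3(BJ)/6-31G(d)//B3LYP-D3(BJ)/def2-SVP, in electronic energy in the gas phase, moves the barrier, counted from the minimum at the reactant end of the path, by 0.2 kcal/mol, which counts as about the same.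

Another basis set brings us to B3LYP-D3(BJ)/def2-TZVP. Here the step shows a 7.9 kcal/mol barrier in electronic energy above the minimum at the reactant end of the path at B3LYP-D3(BJ)/def2-TZVP//B3LYP-D3(BJ)/def2-SVP in the gas phase. Alongside it stands a reaction energy of -18.9 kcal/mol in electronic energy between the minima at the two ends of the path at B3LYP-D3(BJ)/def2-TZVP//B3LYP-D3(BJ)/def2-SVP in the gas phase. Going from B3LYP-D3(BJ)/def2-SVP to B3LYP-D3(BJ)/def2-TZVP//B3LYP-D3(BJ)/def2-SVP, in electronic energy in the gas phase, raises the barrier, counted from the minimum at the reactant end of the path, by 1.3 kcal/mol.

One level remains, and it differs in both functional and basis set. The step there has a 10.6 kcal/mol barrier in electronic energy above the minimum at the reactant end of the path at M06-2X/6-311+G(d,p)//B3LYP-D3(BJ)/def2-SVP in the gas phase. With it goes a reaction energy of -24.0 kcal/mol in electronic energy between the minima at the two ends of the path at M06-2X/6-311+G(d,p)//B3LYP-D3(BJ)/def2-SVP in the gas phase. Going from B3LYP-D3(BJ)/def2-SVP to M06-2X/6-311+G(d,p)//B3LYP-D3(BJ)/def2-SVP, in electronic energy in the gas phase, raises the barrier, counted from the minimum at the reactant end of the path, by 4.0 kcal/mol.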